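The diene `Cl[C:6]1=[CH:8]CC[CH:7]=[CH:4]1` is a six-membered ring in which C8, C6, C4 and C7 make up the conjugated chain; the chlorine sits on the inner carbon C6, next to the terminus C8. Its partner `[CH2:9]=[CH:2]C(=O)OC` carries the ester group on C2, while C9 is an unsubstituted methylene end. In the step, C8-C9 forms and C7-C2 forms, C6-C4 rises to a double bond, C8-C6, C4-C7 and C2-C9 drop to single bonds, and a bicyclic product `COC(=O)[C@H:2]1[CH2:9][C@@H:8]2CC[C@H:7]1[CH:4]=[C:6]2Cl` results, with the chlorine still on C6. The reacting atoms form a ring of six atoms at the transition state, which is endo, with the acrylate s-cis.

The forecaster reasoned that the chlorine would do little for the reactivity of the diene and that the ester group should make the alkene a readier partner. It reasoned that a diene locked in its ring should pay only a small price for reaching the reactive shape. The forecaster expected a strongly negative reaction energy, since two pi bonds would be traded for two sigma bonds, and it thought that the bicyclic frame would take part of this back.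

For the energies a convention is needed: the level is ωB97M-V/def2-TZVP//B3LYP-D3(BJ)/def2-SVP in the gas phase and the energies are given in electronic energy, unless something else is named; a barrier is counted from the separated molecules. For the saddle point the calculation finds a barrier of 16.7 kcal/mol in electronic energy above the separated molecules at ωB97M-V/def2-TZVP//B3LYP-D3(BJ)/def2-SVP in the gas phase. The blind forecast of 17.0 kcal/mol for the barrier in electronic energy above the separated molecules at ωB97M-V/def2-TZVP//B3LYP-D3(BJ)/def2-SVP in the gas phase came out 0.3 kcal/mol too high, which counts as a hit. On the energy of the whole step: the blind forecast of -36.0 kcal/mol for the reaction energy in electronic energy between the separate, relaxed molecules of the two sides at ωB97M-V/def2-TZVP//B3LYP-D3(BJ)/def2-SVP in the gas phase came out 3.7 kcal/mol too high.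

The same saddle point carries other numbers once the kind of energy is changed. With vibrations included, going from electronic energy to electronic energy with zero-point energy at B3LYP-D3(BJ)/def2-SVP in the gas phase raises the barrier, counted from the separated molecules, by 1.8 kcal/mol. Next, going from electronic energy to enthalpy at B3LYP-D3(BJ)/def2-SVP in the gas phase raises the barrier, counted from the separated molecules, by 1.1 kcal/mol. The harmonic treatment leads to a barrier of 31.7 kcal/mol in free energy (harmonic, 1 atm) above the separated molecules at ωB97M-V/def2-TZVP//B3LYP-D3(BJ)/def2-SVP in the gas phase. In the treatment of low modes after Grimme, the entropy of each vibration lies between that of a harmonic oscillator and that of a free rotor, closer to the rotor the softer the vibration, while zero-point energy and enthalpy stay harmonic. Treated in this way, the step has a barrier of 32.4 kcal/mol in free energy (low modes after Grimme, 1 atm) above the separated molecules at ωB97M-V/def2-TZVP//B3LYP-D3(BJ)/def2-SVP in the gas phase. Changing the standard state as well yields a barrier of 30.6 kcal/mol in free energy (low modes after Grimme, 1 M) above the separated molecules at ωB97M-V/def2-TZVP//B3LYP-D3(BJ)/def2-SVP in the gas phase.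

The remaining choice is the starting point of the count. The two molecules form a complex, and from it the optimised structures yield a barrier of 21.4 kcal/mol in electronic energy above the complex of the two partners at ωB97M-V/def2-TZVP//B3LYP-D3(BJ)/def2-SVP in the gas phase. At the level of the geometries, counted from the complex of the two partners the barrier in electronic energy at B3LYP-D3(BJ)/def2-SVP in the gas phase is 7.5 kcal/mol higher than counted from the separated molecules. One caution: in a basis of this size each partner borrows the other's basis functions once the two are close, which lowers the complex and the transition state by a few kcal/mol against the separated molecules (basis-set superposition).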